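`C[C:9]1=[CH:5]C[CH:7]=[CH:6]1.FC(F)(F)[CH:1]=[O:2]>>C[C:9]1=[CH:6][C@H:7]2C[C@@H:5]1[C@@H:1](C(F)(F)F)[O:2]2`

`Cl[C:9]1=[CH:5]C[CH:7]=[CH:6]1.FC(F)(F)[CH:1]=[O:2]>>FC(F)(F)[C@@H:1]1[C@H:5]2C[C@H:7]([CH:6]=[C:9]2Cl)[O:2]1`

Each of the two reactions drawn here, read from left to right, is a hetero-Diels-Alder reaction of a diene with a heterodienophile.

In the methyl member and the chloro member alike, one reactant is trifluoroacetaldehyde, in which C1 is double-bonded to O2 and also bears the trifluoromethyl group. The other reactant in each is a five-membered carbon ring with double bonds between C5 and C9 and between C6 and C7; an unlabelled methylene carbon links the diene ends, C5 and C7. In both members, C5-C1 forms and C7-O2 forms. C1-O2, C5-C9 and C6-C7 each drop to a single bond, and C9-C6 rises to a double bond. The one group that differs is the substituent on C9: a methyl group in the methyl member, a chlorine atom in the chloro member. C9 is an inner carbon of the diene and forms no new bond to the aldehyde; it is bonded directly to C5, which gains a bond, and to C6. Each product is a bridged bicyclic ether: a six-membered ring of C5, C1, O2, C7, C6 and C9, spanned between C5 and C7 by the methylene carbon. The trifluoromethyl group remains on C1, and C9 keeps its substituent, beside the bridgehead C5.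

Both members' barriers are counted from the separated molecules; a gap is called only where it is larger than 1.0 kcal/mol; no structure is optimised anew for the other kind of energy: geometries and harmonic frequencies are those of B3LYP-D3(BJ)/def2-SVP; all barriers here come from one level, B3LYP-D3(BJ)/def2-SVP, in the gas phase; a free energy here means 298.15 K and an ideal gas at 1 atm for every molecule; the free energy, unlike the electronic energy, counts that two separate molecules give up free motion to reach one saddle point. For the methyl member the barrier in electronic energy is 3.8 kcal/mol, for the chloro member it is 6.1 kcal/mol: the methyl member has the lower one, by 2.3 kcal/mol. The methyl member's barrier stands at 19.9 kcal/mol and the chloro member's at 22.3 kcal/mol in free energy; between the two lies a gap of 2.4 kcal/mol, the methyl member being the lower. Between electronic energy and free energy the two barriers move by +16.1 kcal/mol (the methyl member) and +16.2 kcal/mol (the chloro member): the gap (the chloro member's barrier less the methyl member's) goes from +2.3 kcal/mol to +2.4 kcal/mol and so moves by 0.1 kcal/mol. Taking the counted pairs of the class together, 509 pairs of 516 reactions, the median size of a barrier's move is 15.2 kcal/mol, that of a gap's move 0.4 kcal/mol; 0.7 kcal/mol or less holds for eight of ten gaps; among the 357 pairs with a called gap in electronic energy the order is the same in free energy for 325, the other way round for none and too close to call for 32; this pair is one of those counted. Where a further pair of the class comes in, carry the gap over from electronic energy to free energy unchanged and allow 0.7 kcal/mol, which covers eight cases of ten; a barrier by itself moves by 15.2 kcal/mol in the median, at least twice as far as a gap (0.4 kcal/mol); how true the harmonic treatment is lies outside these numbers. For this pair the gap's move is 0.1 kcal/mol: within the 0.7 kcal/mol of eight in ten; the pair's order holds: the methyl member has the lower barrier in electronic energy and in free energy.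

How often such an estimate holds was counted on some computed cases of the class; for further cases it may hold less often.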